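Start with what the drawing puts on and next to the reacting atoms, and read it off the reaction itself: `CC(=O)c1ccc([C:1](=[O:6])[CH:10]=[C:3]=[O:9])cc1.CO[C:8]#[CH:2]>>CO[c:8]1[c:3](=[O:9])[cH:10][c:1](-c2ccc(C(C)=O)cc2)[o:6][cH:2]1`. As drawn, from left to right, this step is a [4+2] cycloaddition of an alpha-oxoketene with an alkyne to a 4H-pyran-4-one.

What sits on the ketene side? C3 is the ketene carbon: it carries O9 through a double bond and is double-bonded to C10, which bears a single hydrogen. C10 is singly bonded to C1, the carbon of a ketone carbonyl whose oxygen is O6. C1 also carries an aryl ring, a benzene ring with an acetyl group para to C1, and you will find that acetyl group drawn unchanged on both sides of the arrow.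

And the alkyne? Its two carbons are C2, which bears a hydrogen, and C8, which bears a methoxy group through its oxygen. On the ketene side you can trace the chain O6, C1, C10, C3, and its two ends are the atoms that bond to the alkyne.

Which atom meets which? O6 binds C2, and C3 binds C8: O6-C2 forms and C3-C8 forms. Two bonds form in all, and inside the chain the double bonds shift. O6-C1 drops to a single bond, C1-C10 rises to a double bond, and C10-C3 drops to a single bond. In the alkyne, C2-C8 drops from a triple to a double bond.

What is new in the product? A six-membered ring, with O6 as its ring oxygen and C3 as a ring carbonyl carbon holding O9; the methoxy group stays on C8 and the aryl ring on C1.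

Geometries from B3LYP-D3(BJ)/def2-SVP; on them electronic energies in the gas phase, barriers from the separated molecules. The barrier of this step: 17.1 kcal/mol at B3LYP-D3(BJ)/def2-SVP; 20.8 kcal/mol at B3LYP-D3(BJ)/def2-TZVP; the move, +3.7 kcal/mol. The 127 steps of its class computed alike show +3.4 kcal/mol in the median for that change, eight of ten between +2.9 kcal/mol and +4.1 kcal/mol: this step lies inside that span. Add the class's median to a barrier at B3LYP-D3(BJ)/def2-SVP: in eight of ten or more of these steps the sum lay within 0.7 kcal/mol of the barrier at B3LYP-D3(BJ)/def2-TZVP; on a next step of the class allow for as much. For this step the sum is 20.5 kcal/mol and the barrier at B3LYP-D3(BJ)/def2-TZVP 20.8 kcal/mol: 0.3 kcal/mol apart, within the allowance; without the median added the miss is 3.7 kcal/mol; this step is one of the 127 steps counted.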